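The forecaster could see the structures and the bonds that change. It could see no number of the calculation. I start from the same place and write the step down: `CC(=O)[N-:8]/[N+:3](C)=[N:5]/C.C1CC1[C:7]#[CH:9]>>CC(=O)[N:8]1[N:3](C)[N:5](C)[C:7](C2CC2)=[CH:9]1`

The step drawn here, read from left to right, is a 1,3-dipolar cycloaddition of an azimine to an alkyne.

Partner A is `C/[N:5]=[N+:3](\C)[N-:8]C(C)=O`, which bears N3, N5 and N8, and partner B is `[CH:9]#[C:7]C1CC1`, which bears C7 and C9. I read the atoms one by one. N8 carries the acetyl group and the formal negative charge. N3 carries a methyl group and the formal positive charge. N5 carries the other methyl group. C7 carries the cyclopropyl group, and C9 carries hydrogen. Two new bonds are needed: N5-C7 and N8-C9. N5-N3 drops to a single bond. C7-C9 drops to a double bond. The product holds a five-membered ring. That much is fixed by the drawing, and I commit to it.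

Now the forecaster's reasoning. I take the barrier first. The forecaster reasoned that the acetyl group on N8 would pull electron density out of the dipole. That should leave a weakened nucleophile facing the alkyne. The forecaster judged that an azimine would be a modest dipole against an unactivated alkyne. It concluded that both points would raise the barrier.

Then the two distances. The forecaster reasoned that C9 would accept a nucleophile most readily, which is probably mistaken, since the donor cyclopropyl group makes C9 the more nucleophilic end of the alkyne. It thought the cyclopropyl group on C7 would stabilize positive character there. It expected N8-C9 to be the shorter of the two forming distances. It expected N5-C7 to be the longer one. Both should stay beyond normal bonding distance.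

Then the look of the saddle point. The forecaster pictured an alkyne only slightly bent and a dipole only partly pyramidalized. It concluded that the transition state would be central.

I turn to the calculation now, and to energies. Barriers are counted from the complex of the two partners; unless something else is named they are given in electronic energy with zero-point energy, in the gas phase, at ωB97M-V/def2-TZVP//B3LYP-D3(BJ)/def2-SVP. The path has a single stage.

The frontier orbitals are my next stop. The gap from the HOMO of partner A to the LUMO of partner B at B3LYP-D3(BJ)/def2-SVP, 7.3 eV, is larger than the gap from the HOMO of partner B to the LUMO of partner A at B3LYP-D3(BJ)/def2-SVP, 4.8 eV.

I want the price of bending each partner into shape. The electronic distortion energy of partner B at B3LYP-D3(BJ)/def2-SVP in the gas phase, 10.6 kcal/mol, is larger than that of partner A, 7.7 kcal/mol.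

Now I weigh that price against the contact between the partners. The 7.7 kcal/mol of electronic energy to distort partner A, the 10.6 kcal/mol of electronic energy to distort partner B and the electronic interaction energy of -9.7 kcal/mol between them add up to the barrier of 8.6 kcal/mol in electronic energy above the separated molecules at B3LYP-D3(BJ)/def2-SVP in the gas phase.

One barrier is still open, the one the forecast was aimed at. This part of the calculation ends with a barrier in electronic energy with zero-point energy above the complex of the two partners at ωB97M-V/def2-TZVP//B3LYP-D3(BJ)/def2-SVP in the gas phase that comes to 23.3 kcal/mol. The blind forecast of 18.0 kcal/mol for the barrier in electronic energy with zero-point energy above the complex of the two partners at ωB97M-V/def2-TZVP//B3LYP-D3(BJ)/def2-SVP in the gas phase came out 5.3 kcal/mol too low.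

For the step as a whole, the computed figure is a -44.4 kcal/mol reaction energy in electronic energy with zero-point energy between the minima at the two ends of the path at ωB97M-V/def2-TZVP//B3LYP-D3(BJ)/def2-SVP in the gas phase.

I go to the geometry of the saddle point. The optimised structure has an N5-C7 distance of 2.23 Å at the transition state. The forecast of 2.40 Å for N5-C7 came out 0.17 Å too long.

The second forming bond comes next, and the same structure has an N8-C9 distance of 2.08 Å. The forecast of 2.15 Å for N8-C9 came out 0.07 Å too long, which counts as a hit.

For scale, the finished ring has an N5-C7 distance of 1.40 Å at the product end of the path and an N8-C9 distance of 1.42 Å.

Distances alone leave me short, so I need orders and charges. Charges are IAO charges and bond orders are Wiberg bond orders in the IAO basis, at B3LYP-D3(BJ)/def2-SVP.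

I look at the new bonds. The bond order of N5-C7 at the transition state, 0.30, and that of N8-C9, 0.34, are about the same.

The two reacting multiple bonds of the drawing show a bond order of 1.37 for N5-N3 at the transition state and a bond order of 2.44 for C7-C9.

I check the charges atom by atom. On N8 I set a charge of -0.35 e on N8 at the reactant end of the path beside a charge of -0.22 e on N8 at the transition state. On C9 I set a charge of -0.28 e on C9 at the reactant end of the path beside a charge of -0.19 e on C9 at the transition state.

One last look at the two forming bonds. The computed structure has a synchronicity of 0.91 at the transition state. N5-C7 has covered 28% of the way to its product bond order at the transition state, and N8-C9 has covered 33% of the way to its product bond order. The two forming bonds have made 30% of their change in bond order on average. The blind forecast that the transition state would be central does not hold: the transition state is early.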